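Start with what sits at the reacting atoms in this step: `FC(F)[C:2]#[N+:1][S-:4].C/[CH:7]=[N:5]/C>>C[C@H:7]1[C:2](C(F)F)=[N:1][S:4][N:5]1C`. On the left you have `FC(F)[C:2]#[N+:1][S-:4]`, a chain of C2, N1 and S4, with a difluoromethyl group on C2, a positive formal charge on N1 and a negative formal charge on S4. Its partner is `C/[CH:7]=[N:5]/C`, with a methyl group on C7 and another on N5. As drawn, from left to right, this step is a 1,3-dipolar cycloaddition of a nitrile sulfide to an imine. This way round is one of two ways in which these two partners could add; calculation alone does not settle which way such partners take in an experiment. What do you find on the right? There stands one molecule, `C[C@H:7]1[C:2](C(F)F)=[N:1][S:4][N:5]1C`, with a five-membered ring and neither of the formal charges. Which bonds are new? Two bonds form: C2-C7 links the carbon end of the nitrile sulfide to the carbon of the imine, and S4-N5 links its sulfur end to the nitrogen of the imine. And which bonds are gone? No pair of bonded atoms comes apart as drawn. C2-N1, a triple bond on the left, is a double bond on the right, and C7-N5 drops to a single bond. What is new at C7 itself? In the product it is drawn as a stereocentre, with one configuration given. A reaction energy here is the product side's energy less the reactant side's, taken between the separate, relaxed molecules of the two sides; in this class two molecules become one; the level is B3LYP-D3(BJ)/def2-SVP in the gas phase, for geometries and harmonic frequencies too; 298.15 K, every species an ideal gas at 1 atm. For this step the calculation gives a reaction energy of -36.5 kcal/mol in electronic energy and of -18.2 kcal/mol in free energy: its correction is +18.3 kcal/mol. +15.6 kcal/mol is the entropy term by itself: two freely moving molecules have become one, which trades translation and rotation for vibration; the remaining +2.7 kcal/mol of the correction comes from zero-point energy and thermal enthalpy. Across all classes, over 22,021 computed steps in which two molecules become one (none larger than 28 non-hydrogen atoms), +18.1 kcal/mol is the median correction, and from +16.1 kcal/mol to +19.7 kcal/mol lie four in five; so a step of no known class is estimated by its electronic reaction energy plus 18.1 kcal/mol, with 2.0 kcal/mol as the margin. That count is mostly of cycloadditions, though, and a whole class of any kind can lie outside its margin, often at about 15 kcal/mol. Counting this class alone, 69 steps give a median correction of +17.5 kcal/mol, four in five between +15.9 kcal/mol and +18.8 kcal/mol; this step lies inside that range. For a further step of the class: add 17.5 kcal/mol to its electronic reaction energy to obtain the one in free energy; margin 1.6 kcal/mol, that range's farthest reach from its median; neither margin says how accurate a reaction energy is at this level: each measures the spread of the correction. On this step, by the count of molecules alone, -36.5 kcal/mol plus 18.1 kcal/mol gives -18.4 kcal/mol, 0.2 kcal/mol from the computed -18.2 kcal/mol: inside the count's margin of 2.0 kcal/mol. With the class's median instead, -36.5 kcal/mol plus 17.5 kcal/mol makes -19.0 kcal/mol, 0.8 kcal/mol away from the computed -18.2 kcal/mol, inside the class's margin of 1.6 kcal/mol; of the two the rule by the count of molecules lands nearer. B3LYP-D3(BJ)/def2-SVP puts this step's electronic reaction energy too high: on the same geometries ωB97M-V/def2-TZVP gives -46.2 kcal/mol.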